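Notes to self on `Br[c:7]1o[cH:1][cH:5][cH:9]1.CNC(=O)[CH:3]=[CH2:6]>>CNC(=O)[C@@H:3]1[C@@H:1]2O[C@@:7](Br)([CH:9]=[CH:5]2)[CH2:6]1`. Start from what is drawn. In `Br[c:7]1o[cH:1][cH:5][cH:9]1` the bromine sits on C7, next to the ring oxygen; C1, on the other side of that oxygen, carries only a hydrogen. In `CNC(=O)[CH:3]=[CH2:6]` the methylamide carbonyl hangs on C3, and C6 is the plain methylene end. C7-C6 forms and C1-C3 forms, so a new ring closes with the old furan oxygen as its bridge. C9-C5 rises to a double bond. C7-C9, C5-C1 and C6-C3 each drop to a single bond. The reacting atoms form a ring of six at the saddle point, and its shape is exo, with the amide carbonyl s-cis to the reacting C6-C3 double bond.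

The forecaster reasoned that the amide would pull electron density from the alkene and should ease the addition relative to a plain alkene. It thought that the bromine would deactivate C7 somewhat. The forecaster judged that pairing C1 with C3 would go against the best orbital matching, so it expected a barrier above that of a simple furan case. For the energy balance it reasoned that two new sigma bonds would replace two pi bonds, but that the lost ring stabilisation and the bridged skeleton should eat into the gain.

Convention before any energy: unless something else is named, an energy here is an electronic energy at ωB97M-V/def2-TZVP on geometries from B3LYP-D3(BJ)/def2-SVP in the gas phase, and a barrier is counted from the separated molecules. For the saddle point the calculation finds a barrier of 19.7 kcal/mol in electronic energy above the separated molecules at ωB97M-V/def2-TZVP//B3LYP-D3(BJ)/def2-SVP in the gas phase. The blind forecast of 22.0 kcal/mol for the barrier in electronic energy above the separated molecules at ωB97M-V/def2-TZVP//B3LYP-D3(BJ)/def2-SVP in the gas phase came out 2.3 kcal/mol too high. The product side comes with a reaction energy in electronic energy between the separate, relaxed molecules of the two sides at ωB97M-V/def2-TZVP//B3LYP-D3(BJ)/def2-SVP in the gas phase that comes to -16.8 kcal/mol. On that balance, the blind forecast of -12.0 kcal/mol for the reaction energy in electronic energy between the separate, relaxed molecules of the two sides at ωB97M-V/def2-TZVP//B3LYP-D3(BJ)/def2-SVP in the gas phase came out 4.8 kcal/mol too high.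

Now the starting point of the count. The two partners can form a complex, and from it the same saddle point has a barrier of 24.6 kcal/mol in electronic energy above the complex of the two partners at ωB97M-V/def2-TZVP//B3LYP-D3(BJ)/def2-SVP in the gas phase. At the geometry's own level, counted from the complex of the two partners the barrier in electronic energy at B3LYP-D3(BJ)/def2-SVP in the gas phase is 6.7 kcal/mol higher than counted from the separated molecules. One caution: in a basis of this size each partner borrows the other's basis functions once the two are close, which lowers the complex and the transition state by a few kcal/mol against the separated molecules (basis-set superposition).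

Then the level. With frozen geometries, keeping the structures of the saddle point and of the minima on both sides as B3LYP-D3(BJ)/def2-SVP gave them, the barrier in electronic energy above the separated molecules in the gas phase is 16.4 kcal/mol at B3LYP-D3(BJ)/def2-SVP, 15.5 kcal/mol at B3LYP-D3(BJ)/6-31G(d), 15.7 kcal/mol at PBE0-D3(BJ)/def2-TZVP and 19.7 kcal/mol at ωB97M-V/def2-TZVP. For the other double-zeta basis, going from B3LYP-D3(BJ)/def2-SVP to B3LYP-D3(BJ)/6-31G(d)//B3LYP-D3(BJ)/def2-SVP, in electronic energy in the gas phase, moves the barrier, counted from the separated molecules, by 0.9 kcal/mol, which counts as about the same. With the other functional, going from B3LYP-D3(BJ)/def2-SVP to PBE0-D3(BJ)/def2-TZVP//B3LYP-D3(BJ)/def2-SVP, in electronic energy in the gas phase, moves the barrier, counted from the separated molecules, by 0.8 kcal/mol, which counts as about the same.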